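`C[c:6]1[n:1][n:3][cH:4][n:5][n:2]1.O=[N+]([O-])/[CH:7]=[CH:10]/C1CC1`

Let me pin down the one thing that changes. The position is the group on C10, and four groups are tried there: cyclopropyl, isopropyl, ethyl and methoxy. I take the cyclopropyl member as my drawing: `C[c:6]1[n:1][n:3][cH:4][n:5][n:2]1.O=[N+]([O-])/[CH:7]=[CH:10]/C1CC1>>C[C@@:6]12[N:1]=[N:3][C@@H:4]([N:5]=[N:2]1)[C@H:10](C1CC1)[C@H:7]2[N+](=O)[O-]`. The two partners are `C[c:6]1[n:1][n:3][cH:4][n:5][n:2]1` and `O=[N+]([O-])/[CH:7]=[CH:10]/C1CC1`. The ring partner is a six-membered ring of four nitrogens and two carbons. In it, C6 carries a methyl group and C4 carries a hydrogen. In the other partner, C7 carries the nitro group and C10 carries the group I am varying. C7 and C10 are joined by a double bond.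

Every member does the same thing. C6-C7 forms. C4-C10 forms. That makes two new bonds in the same step, and C7 and C10 then span C4 and C6 as a bridge. C7-C10 drops to a single bond. N1-N3 and N2-N5 each rise to a double bond. C6-N1, C6-N2, N3-C4 and N5-C4 each drop to a single bond.

Now the difference. It sits directly on C10, one of the two carbons that takes a new bond. The substituents on C4, C6 and C7 stay the same as drawn. In three members a carbon is attached to C10: cyclopropyl, isopropyl and ethyl. In the cyclopropyl member that carbon lies in a three-membered ring. In the isopropyl member it carries two methyl groups, and in the ethyl member it carries one. In the methoxy member an oxygen is attached to C10. I have two groups, then: carbon on C10 and oxygen on C10.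

What is open? How high each barrier stands, and which other quantity moves from member to member. I settle the convention for energies now. Read every energy as electronic energy at ωB97M-V/def2-TZVP on geometries from B3LYP-D3(BJ)/def2-SVP in the gas phase unless the sentence names something else, and every barrier as measured from the separated molecules.

How high are the barriers? In rising order of the barrier in electronic energy above the separated molecules at ωB97M-V/def2-TZVP//B3LYP-D3(BJ)/def2-SVP in the gas phase: the ethyl member, 17.0 kcal/mol, and the cyclopropyl member, 17.5 kcal/mol, and the isopropyl member, 17.5 kcal/mol, about the same; the methoxy member, 21.7 kcal/mol. I write down a range of 4.7 kcal/mol between the lowest and the highest value of the barrier in electronic energy above the separated molecules at ωB97M-V/def2-TZVP//B3LYP-D3(BJ)/def2-SVP in the gas phase in the series.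

I will take the other quantities one at a time. Now the reaction energy. In rising order of the reaction energy in electronic energy between the separate, relaxed molecules of the two sides at ωB97M-V/def2-TZVP//B3LYP-D3(BJ)/def2-SVP in the gas phase: the ethyl member, -22.4 kcal/mol, and the isopropyl member, -22.2 kcal/mol, about the same; the cyclopropyl member, -21.0 kcal/mol; the methoxy member, -16.2 kcal/mol.

Next come the charges, atom by atom. By bond order is meant the Wiberg bond order in the IAO basis, by charge the IAO charge, at B3LYP-D3(BJ)/def2-SVP. I begin at C10, the carbon that bears the group. In rising order of the charge on C10 at the transition state: the ethyl member, -0.09 e, and the isopropyl member, -0.09 e, and the cyclopropyl member, -0.08 e, about the same; the methoxy member, 0.11 e. Its partner in the new bond is C4. In rising order of the charge on C4 at the transition state: the methoxy member, 0.01 e; the cyclopropyl member, 0.04 e, and the ethyl member, 0.04 e, and the isopropyl member, 0.04 e, about the same. Then I look at C7, the carbon that bears the nitro group. In rising order of the charge on C7 at the transition state: the methoxy member, -0.16 e; the isopropyl member, -0.11 e, and the cyclopropyl member, -0.10 e, and the ethyl member, -0.10 e, about the same. The partner of C7 is C6. For that atom the calculation has 0.21 e on C6 at the transition state of the ethyl member, beside 0.20 e on C6 at the transition state of the methoxy member.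

How far along are the new bonds at the saddle point? I take the members in the order I named them. The two forming bonds have made 43% of their change in bond order on average at the transition state of the cyclopropyl member, and the two forming bonds have made 42% of their change in bond order on average at the transition state of the isopropyl member. Then the two forming bonds have made 41% of their change in bond order on average at the transition state of the ethyl member, and the two forming bonds have made 45% of their change in bond order on average at the transition state of the methoxy member. The transition state is central in all four members.

How evenly do the two bonds change? The calculation assigns a synchronicity of 0.97 at the transition state of the cyclopropyl member and a synchronicity of 0.92 at the transition state of the isopropyl member. For the remaining two I get a synchronicity of 0.92 at the transition state of the ethyl member and a synchronicity of 0.89 at the transition state of the methoxy member.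

One last look at the cyclopropyl member alone. Which of its two new bonds has come further? C4-C10 and C6-C7 are about equally far along at the transition state of the cyclopropyl member.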